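On seeing the two structures, the forecaster thought of a cycloaddition in which a three-atom unit adds across a double bond. The forecaster reasoned that the ring would close in a single event.

What do the drawings themselves say? Partner A is `CC[C:4](C)=[N+:7]=[N-:5]`, which bears C4, N5 and N7, and partner B is `[CH2:8]=[CH:3]SC`, which bears C3 and C8. The whole change reads `CC[C:4](C)=[N+:7]=[N-:5].CS[CH:3]=[CH2:8]>>CC[C@:4]1(C)[N:7]=[N:5][CH2:8][C@H:3]1SC`. C4 carries an ethyl and a methyl group, and C3 carries the methylthio group, while C8 is a plain methylene end. C4-C3 forms and N5-C8 forms. The product `CC[C@:4]1(C)[N:7]=[N:5][CH2:8][C@H:3]1SC` holds a ring of five atoms made of C4, N7, N5, C8 and C3.

How high should the climb be? The forecaster reasoned that the new carbon-carbon bond would have to join two substituted carbons, and it reasoned that this would cost energy. It thought that the sulfur lone pair would push electron density toward C8. The forecaster judged that C8 would therefore pair well with N5, but it thought that C4 would find a poorer match in C3. The forecaster argued that the alkyl groups on C4 should help somewhat. The barrier was expected to lie above that of an ordinary addition of this kind.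

How should the saddle point look? The forecaster expected the contact between N5 and C8 to develop at least as much as the one between C4 and C3. It reasoned that the substituents on C4 and C3 would keep the carbon-carbon distance the longer of the two. The forecaster pictured both bonds as roughly midway in their formation, so that the transition state would be central.

Now to the geometry of the optimised saddle point, where the reacting atoms form a ring of five. It has a single imaginary frequency of 452i cm-1. The carbon-carbon contact comes out as C4-C3 at 2.28 Å at the transition state. The forecast of 2.35 Å for C4-C3 came out 0.07 Å too long, which counts as a hit. For the product the same bond stands as C4-C3 at 1.56 Å at the product end of the path.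

The second contact is the one from nitrogen to the methylene end, and the structure shows N5-C8 at 2.20 Å at the transition state. On this distance, the forecast of 2.28 Å for N5-C8 came out 0.08 Å too long, which counts as a hit. The ring once closed has N5-C8 at 1.48 Å at the product end of the path.

How do the two bonds share the motion? Of the stretching of the two forming bonds in the imaginary mode, C4-C3 makes up 55%. As for the course of the path, along the path C4-C3 and N5-C8 change together.

What does it cost to reach this point? A convention is needed here: the level is ωB97X-D/def2-TZVP//B3LYP-D3(BJ)/def2-SVP in the gas phase and the energies are given in electronic energy, unless something else is named; a barrier is counted from the complex of the two partners. Splitting the energy between the two molecules, the 19.6 kcal/mol of electronic energy to distort partner A, the 9.1 kcal/mol of electronic energy to distort partner B and the electronic interaction energy of -17.2 kcal/mol between them add up to the barrier of 11.5 kcal/mol in electronic energy above the separated molecules at B3LYP-D3(BJ)/def2-SVP in the gas phase. Another functional was applied to the same geometries, and it yields an 18.1 kcal/mol barrier in electronic energy above the complex of the two partners at PBE0-D3(BJ)/def2-TZVP//B3LYP-D3(BJ)/def2-SVP in the gas phase. A continuum of acetonitrile was tried as well: going from the gas phase to the SMD (solvation model based on density) continuum model of acetonitrile at B3LYP-D3(BJ)/def2-SVP, in electronic energy, moves the barrier, counted from the separated molecules, by 0.6 kcal/mol, which counts as about the same. Beyond the saddle point the path ends in the ring, with a reaction energy in electronic energy between the minima at the two ends of the path at ωB97X-D/def2-TZVP//B3LYP-D3(BJ)/def2-SVP in the gas phase that comes to -30.1 kcal/mol. The climb itself is a 22.7 kcal/mol barrier in electronic energy above the complex of the two partners at ωB97X-D/def2-TZVP//B3LYP-D3(BJ)/def2-SVP in the gas phase. The blind forecast of 24.0 kcal/mol for the barrier in electronic energy above the complex of the two partners at ωB97X-D/def2-TZVP//B3LYP-D3(BJ)/def2-SVP in the gas phase came out 1.3 kcal/mol too high, which counts as a hit.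

How far have the bonds come at the top? One definition beforehand: by bond order is meant the Wiberg bond order in the IAO basis, by charge the IAO charge, at B3LYP-D3(BJ)/def2-SVP. The calculation finds that C4-C3 has covered 36% of the way to its product bond order at the transition state, and that N5-C8 has covered 35% of the way to its product bond order. The bonds already present in the two partners have changed too, with a bond order of 1.55 for C3-C8 and a bond order of 2.24 for N7-N5, while C4-N7 is on its way from a double to a single bond. Over both new bonds, the two forming bonds have made 35% of their change in bond order on average. Regarding the position along the path, the blind forecast that the transition state would be central does not hold: the saddle point is early.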